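On seeing `[CH:9]#[C:2]C` and `N[O:1][CH:3]=O`, the forecaster pictured a four-centre transfer of the formyl group onto the triple bond, with no second molecule to relay it. The drawn structures say which bonds change. C3-C9 forms, C2-O1 forms, and C3-O1 breaks. In the product `C/[C:2](=[CH:9]/[CH:3]=O)[O:1]N` the amino group still stands on O1, and the four reacting atoms make a ring at the saddle point.

The forecaster reasoned that bond making and bond breaking within a ring of four atoms would suffer from poor orbital overlap. It expected a high barrier on that ground, although it thought that the exchange of bonds should release energy. For the geometry, the forecaster expected the new bond from the oxygen to the internal alkyne carbon to be still quite long. The forecaster thought that the amino group would weaken the old bond between the oxygen and the formyl carbon, and that this bond should be clearly stretched from its normal value. On the position of the transition state, the forecaster weighed two influences. It reasoned that the release of energy would pull the saddle point toward the reactants, while the four-centre geometry would demand much reorganisation. The forecaster concluded that the transition state should be central.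

Now the geometry that the calculation gives. The saddle point shows lengths of 1.77 Å for C3-C9 and 2.04 Å for C2-O1 and 1.61 Å for C3-O1 at the transition state. Between the two bonds to the oxygen, C2-O1 at the transition state, 2.04 Å, is longer than C3-O1, 1.61 Å.

How far has each bond changed? A word on definitions belongs here: charges are IAO charges and bond orders are Wiberg bond orders in the IAO basis, at B3LYP-D3(BJ)/def2-SVP on the data set's geometries. The calculation gives a bond order of 0.57 for C3-C9 at the transition state, a bond order of 0.27 for C2-O1 and a bond order of 0.64 for C3-O1. The former triple bond has a bond order of 2.23 for C2-C9. Expressed as shares of the change between reactant and product, C3-C9 has made 52% of its change in bond order, and C2-O1 has made 24% of its change in bond order. For the breaking bond, C3-O1 has made 42% of its change in bond order. Over the set, on average the three forming and breaking bonds stand at 39% of their change in bond order. The calculation also gives a synchronicity of 0.81 at the transition state. Among the two new bonds, at the transition state, C2-O1 is less advanced than C3-C9. The charges in the ring are a charge of 0.33 e on C3 at the transition state and a charge of -0.33 e on O1, beside a charge of 0.18 e on C2 and a charge of -0.24 e on C9.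

The energies need their convention stated: what follows is electronic energy at B3LYP-D3/TZVP in the gas phase wherever nothing else is named, with each barrier counted from the separate reactants, each as the data set optimised it on its own. The energies are the RGD1 data set's own, at B3LYP-D3/TZVP; the set assigned the saddle point to this reaction with a trained classifier and reports no path followed from it at a DFT level; bond orders and charges are ours, at B3LYP-D3(BJ)/def2-SVP on the data set's geometries. For the forward step the calculation gives a 45.2 kcal/mol barrier in electronic energy at B3LYP-D3/TZVP in the gas phase (above the separate reactants, each as the data set optimised it on its own). Between the two sides it gives a reaction energy of -28.6 kcal/mol in electronic energy at B3LYP-D3/TZVP in the gas phase (between the molecules of the two sides, each as the data set optimised it on its own). For the back reaction it gives a reverse barrier of 73.8 kcal/mol in electronic energy at B3LYP-D3/TZVP in the gas phase (above the product as the data set optimised it on its own).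

The verdicts can be taken item by item. On the height of the barrier, the blind forecast of 42.0 kcal/mol for the barrier in electronic energy at B3LYP-D3/TZVP in the gas phase (above the separate reactants, each as the data set optimised it on its own) came out 3.2 kcal/mol too low. On the forming bond to oxygen, the blind forecast of 1.98 Å for C2-O1 at the transition state came out 0.06 Å too short, which counts as a hit. On the breaking bond, the forecast of 1.82 Å for C3-O1 came out 0.21 Å too long. On where the saddle point stands between the two sides, the blind forecast that the transition state would be central does not hold: the saddle point is early.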